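`Clc1ccccc1[C:7]([CH:2]=[C:9]=[O:10])=[O:5].CO[C:6]#[CH:8]>>CO[c:6]1[o:5][c:7](-c2ccccc2Cl)[cH:2][c:9](=[O:10])[cH:8]1`

`Clc1ccccc1[C:7]([CH:2]=[C:9]=[O:10])=[O:5].C[C:6]#[CH:8]>>C[c:6]1[o:5][c:7](-c2ccccc2Cl)[cH:2][c:9](=[O:10])[cH:8]1`

The pair shown is made of two reactions of a single class: from left to right as drawn, a [4+2] cycloaddition of an alpha-oxoketene with an alkyne to a 4H-pyran-4-one each time.

The methoxy member and the methyl member start from one and the same alpha-oxoketene on the left-hand side. In it, C7 bears the ortho-chlorophenyl ring and the carbonyl oxygen O5, and is joined through C2 to the ketene carbon C9 with its oxygen O10. Beside it stands a terminal alkyne, with hydrogen on C8 and the varied group on C6. Each right-hand side is a single molecule, the ring compound named above. Two bonds form in each reaction, O5-C6 and C9-C8, and they close the ring O5, C6, C8, C9, C2, C7. This new ring has six members. No connection between two labelled atoms is gone. O5-C7 drops to a single bond, as does C2-C9; C7-C2 rises to a double bond; and the triple bond C6-C8 is drawn as a double bond on the right-hand side.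

The one group that is changed stands on C6. The methoxy member carries a methoxy group there, bound through its oxygen, and the methyl member carries a methyl group, bound through its carbon. On the left-hand side this group sits directly on an alkyne carbon whose bonds change. On the right-hand side it sits on that same atom, now a ring carbon bonded to O5 and C8.

Two reaction energies within 1.0 kcal/mol of each other are too close to call; otherwise the more negative one is named as the lower; one definition serves both members: right-hand side less left-hand side, taken between the separate, relaxed molecules of the two sides; the level B3LYP-D3(BJ)/def2-SVP and electronic energy are common to the four reaction energies; the four numbers rest on the structures optimised in the gas phase. For the reaction energy in the gas phase the calculation returns -75.5 kcal/mol for the methoxy member and -63.3 kcal/mol for the methyl member: the methoxy member is lower in reaction energy by 12.2 kcal/mol. In a conductor-like polarizable continuum model of acetonitrile, -75.9 kcal/mol is computed as the reaction energy of the methoxy member, -63.5 kcal/mol as that of the methyl member: the methoxy member is lower in reaction energy by 12.4 kcal/mol. Subtracting the methoxy member's reaction energy from the methyl member's gives the energy of a formal exchange: the methyl member's reaction forwards, the methoxy member's backwards. Putting the conductor-like model of acetonitrile in place of the gas phase shifts the methoxy member's reaction energy by -0.4 kcal/mol and the methyl member's by -0.2 kcal/mol; the difference between the two changes by 0.2 kcal/mol, from +12.2 kcal/mol to +12.4 kcal/mol. For this class the count runs over 333 pairs, which draw on 229 reactions: a reaction energy shifts by 0.9 kcal/mol in the median, a difference by 0.4 kcal/mol (sizes only); eight in ten differences change by 1.1 kcal/mol at most; 217 pairs can be ranked in the gas phase, and in the conductor-like model of acetonitrile the ranking is unchanged in 196, reversed in 1 and lost, as too close, in 20; that count includes this pair. On a further pair from this class, estimate the difference in the conductor-like model of acetonitrile by the one in the gas phase; eight times out of ten the two lie within 1.1 kcal/mol; the ranking is kept in 196 of 217 ranked pairs; the 0.4 kcal/mol of a difference compares with 0.9 kcal/mol for a reaction energy on its own: at least double; the accuracy of the continuum model is not what these counts test. In this pair the difference changes by 0.2 kcal/mol, within the rule's 1.1 kcal/mol; in the gas phase as in the conductor-like model of acetonitrile, the lower reaction energy belongs to the methoxy member.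

How often such an estimate holds was counted on some computed cases of the class; for further cases it may hold less often.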